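In the alcohol `[OH:9][CH2:4]c1ccccc1F`, the reacting carbon C4 carries two hydrogens, one of them H4, along with the hydroxyl oxygen O9, which bears H9, and a benzene ring with fluorine on the ring carbon next to the point of attachment. In the imine `[CH2:7]=[N:5]C`, N5 carries a methyl group and is double-bonded to C7, a methylene end with two hydrogens. The step as drawn is `Fc1ccccc1[CH2:4][OH:9].C[N:5]=[CH2:7]>>Fc1ccccc1[CH:4]=[O:9].C[NH:5][CH3:7]`. As drawn, from left to right, this step is an uncatalysed transfer of two hydrogens from an alcohol to an imine. The two hydrogens come from neighbouring atoms of the alcohol and end on neighbouring atoms of the imine. H9 passes from oxygen to nitrogen: O9-H9 breaks and H9-N5 forms. H4 passes from carbon to carbon: H4-C4 breaks and H4-C7 forms. The products are the aldehyde `[O:9]=[CH:4]c1ccccc1F`, in which C4 now bears a single hydrogen and C4-O9 rises to a double bond, and the secondary amine `C[NH:5][CH3:7]`, in which C7-N5 drops to a single bond, N5 bears the former H9, and C7 has become a methyl group.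

The geometries come from B3LYP-D3(BJ)/def2-SVP; the barriers, electronic energies in the gas phase, count from the separated molecules. Between B3LYP-D3(BJ)/def2-SVP and ωB97M-V/def2-TZVP this step's barrier moves by +11.0 kcal/mol: from 15.3 kcal/mol to 26.3 kcal/mol. The median move among 188 steps of its class computed alike is +10.9 kcal/mol; eight of ten of those steps lie between +10.1 kcal/mol and +11.8 kcal/mol: this step lies inside that span. The class's median added to the barrier at B3LYP-D3(BJ)/def2-SVP estimates the barrier at ωB97M-V/def2-TZVP for a next step computed alike, 0.9 kcal/mol being the allowance: it held in eight of ten or more of these steps. This step's own barriers, 15.3 kcal/mol at B3LYP-D3(BJ)/def2-SVP and 26.3 kcal/mol at ωB97M-V/def2-TZVP, differ by 11.0 kcal/mol; once the median is added the distance is 0.1 kcal/mol (the sum: 26.2 kcal/mol): within the allowance. This step belongs to the 188 steps counted.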